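Which bonds have to be made and broken in `[CH3:7][OH:1].c1coc(C[CH:4]=[O:9])c1>>[CH2:7]=[O:1].c1coc(C[CH2:4][OH:9])c1`?

As drawn, from left to right, this step is an uncatalysed transfer of two hydrogens from an alcohol to a carbonyl group.

H7-C4 and H1-O9 are the two bonds that form. H7-C7 and O1-H1 are the two bonds that break. C7-O1 rises to a double bond, and C4-O9 drops to a single bond. H7 is carried from carbon to carbon, from C7 to C4; H1 is carried from oxygen to oxygen, from O1 to O9.

What does the alcohol bring to these atoms? It is methanol, `[CH3:7][OH:1]`. C7 bears H7 and two further hydrogens, and it is joined by a single bond to O1, which bears H1. The molecule has no other heavy atom, and no carbon group stands on C7.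

What does the carbonyl partner bring? It is an aldehyde, `[O:9]=[CH:4]Cc1ccco1`. C4 is joined to O9 by a double bond, and it bears one hydrogen and a methylene group. O9 bears nothing beyond C4. The methylene group is attached to a furan ring, a five-membered ring of four carbons and one oxygen, at a ring carbon next to the ring oxygen. The ring holds no reacting atom, and none of its bonds stands among those that change.

What is new in the products? Formaldehyde, `[CH2:7]=[O:1]`, has the new double bond C7-O1, and C7 now bears two hydrogens. The other product, `[OH:9][CH2:4]Cc1ccco1`, is a primary alcohol: C4 now bears the former H7 and a single bond to O9, and O9 now bears the former H1.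

Counted from the separated molecules: electronic energies, gas phase, geometries from B3LYP-D3(BJ)/def2-SVP throughout. From B3LYP-D3(BJ)/def2-SVP to ωB97M-V/def2-TZVP this step's barrier goes from 20.4 kcal/mol to 28.7 kcal/mol: by +8.3 kcal/mol. Of its class 123 steps are computed alike: for them that move has a median of +9.2 kcal/mol, and eight of ten lie between +8.6 kcal/mol and +10.0 kcal/mol: this step lies under the lower end of that span. The barrier at B3LYP-D3(BJ)/def2-SVP with the class's median added came within 0.8 kcal/mol of the barrier at ωB97M-V/def2-TZVP in eight of ten or more of these steps: allow for as much on a next step of the class. For this step the sum is 29.6 kcal/mol and the barrier at ωB97M-V/def2-TZVP 28.7 kcal/mol: 0.9 kcal/mol apart, outside the allowance; without the median added the miss is 8.3 kcal/mol; this step is itself among the 123 steps counted.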